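This case begins with what the drawings show about the atoms that will react. The azide `Fc1ccc([N:5]=[N+:8]=[N-:9])cc1` is a chain of three nitrogens. N5 carries the fluorophenyl ring, with the fluorine para to N5; N8 is the central atom with the formal positive charge; and N9, at the far end, carries no substituent and has the formal negative charge. The alkene `COC(=O)[CH:6]=[CH2:1]` has two distinct ends: C6 bears the methyl ester group and one hydrogen, and C1 is a bare methylene end.

Either end of the azide can meet either end of the alkene, which gives a fork with two paths. On the path named substituted carbon at substituted nitrogen, two bonds form, N5-C6 and N9-C1, as drawn in `Fc1ccc([N:5]=[N+:8]=[N-:9])cc1.COC(=O)[CH:6]=[CH2:1]>>COC(=O)[C@@H:6]1[N:5](c2ccc(F)cc2)[N:8]=[N:9][CH2:1]1`. Its product `COC(=O)[C@H:6]1[CH2:1][N:9]=[N:8][N:5]1c1ccc(F)cc1` has the aryl-bearing N5 bonded directly to the ester-bearing C6. On the path named substituted carbon at terminal nitrogen, the pairing is crossed: N5-C1 and N9-C6 form, as drawn in `Fc1ccc([N:5]=[N+:8]=[N-:9])cc1.COC(=O)[CH:6]=[CH2:1]>>COC(=O)[C@H:6]1[N:9]=[N:8][N:5](c2ccc(F)cc2)[CH2:1]1`. Its product `COC(=O)[C@@H:6]1[CH2:1][N:5](c2ccc(F)cc2)[N:8]=[N:9]1` has the ester-bearing C6 bonded to N9 and the aryl-bearing N5 bonded to the methylene C1. The same five atoms make up the ring in both products: N5, N8, N9, C1 and C6. On both paths N5-N8 drops to a single bond and C6-C1 drops to a single bond.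

The structures alone invite a forecast of which pairing should be favoured. The forecaster reasoned that donation from the azide into the acrylate would be the dominant interaction. The ester was thought to lower the alkene's empty orbital and to put the larger lobe of that orbital on C1. The forecaster expected that the filled orbital of the azide would have its larger lobe on N5. N5 should then reach for C1, and N9 should close onto C6. The forecaster argued that the conjugating ester would stabilise a partial negative character developing on C6. The forecaster argued that the fluorophenyl ring on N5 and the ester on C6 would be forced toward each other on the path that bonds N5 to C6, and that this would cost energy. The forecaster judged that the orbital argument and the relief from this contact would reinforce each other. The forecaster expected that the substituted carbon at terminal nitrogen path would have the lower barrier.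

The level is ωB97M-V/def2-TZVP//B3LYP-D3(BJ)/def2-SVP in the gas phase, the energies are given in electronic energy and a barrier is counted from the separated molecules, unless something else is named. On the two barriers, the blind forecast that the substituted carbon at terminal nitrogen path would have the lower barrier does not hold: the barrier in electronic energy above the separated molecules at ωB97M-V/def2-TZVP//B3LYP-D3(BJ)/def2-SVP in the gas phase on the substituted carbon at substituted nitrogen path, 15.3 kcal/mol, and that on the substituted carbon at terminal nitrogen path, 16.1 kcal/mol, are about the same.

How far has each path come at its transition state? In each, the reacting atoms form a ring of five atoms, and the arrangement is s-cis, with the oxygen of the carbonyl group on the same side of its bond to C6 as the double bond between C6 and C1. The bond orders are of Wiberg's kind, in the IAO basis, at B3LYP-D3(BJ)/def2-SVP. N5-C6 stands at 30% of its change in bond order at the transition state of the substituted carbon at substituted nitrogen path, and N9-C1 stands at 45% of its change in bond order. On the crossed pairing, N5-C1 stands at 39% of its change in bond order at the transition state of the substituted carbon at terminal nitrogen path, and N9-C6 stands at 33% of its change in bond order.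

The two forming bonds can also be taken as a single figure for each path. The mean share of their change in bond order that the two forming bonds have made at the transition state of the substituted carbon at substituted nitrogen path, 38%, and that at the transition state of the substituted carbon at terminal nitrogen path, 36%, are about the same. As for the position along the path, the transition state is early in both paths. How evenly the two bonds form is a separate question. The synchronicity at the transition state of the substituted carbon at terminal nitrogen path, 0.92, is larger than that at the transition state of the substituted carbon at substituted nitrogen path, 0.80.

The energies come next. The barrier in electronic energy above the separated molecules at ωB97M-V/def2-TZVP//B3LYP-D3(BJ)/def2-SVP in the gas phase of the substituted carbon at terminal nitrogen path and that of the substituted carbon at substituted nitrogen path lie 0.8 kcal/mol apart, which counts as about the same. On this gap, the substituted carbon at substituted nitrogen path and the substituted carbon at terminal nitrogen path lie too close to name a winner. The two products can be set side by side as well: the reaction energy in electronic energy between the separate, relaxed molecules of the two sides at ωB97M-V/def2-TZVP//B3LYP-D3(BJ)/def2-SVP in the gas phase on the substituted carbon at substituted nitrogen path, -28.5 kcal/mol, and that on the substituted carbon at terminal nitrogen path, -28.2 kcal/mol, are about the same. One other pair of barriers stands beside the first: the barrier in electronic energy above the separated molecules at B3LYP-D3(BJ)/def2-SVP in the gas phase on the substituted carbon at terminal nitrogen path, 10.7 kcal/mol, is higher than that on the substituted carbon at substituted nitrogen path, 8.9 kcal/mol.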